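Reading the drawing of `CO[C:7](=[O:1])[CH-:6][N+:3]#[C:9]c1cccc(Cl)c1`: C6 carries the formal negative charge, one hydrogen and a methyl ester group. The carbonyl carbon of that ester is C7, with O1 double-bonded to it and a methoxy group on it. N3 carries the formal positive charge and stands between C6 and C9, with a triple bond to C9. C9 bears a meta-chlorophenyl group. The product as drawn is `CO[c:7]1[o:1][c:9](-c2cccc(Cl)c2)[n:3][cH:6]1`. As drawn, from left to right, this step is a ring closure of a C-acyl nitrile ylide to an oxazole.

The one new bond is C9-O1, which joins the carbonyl oxygen to the aryl-bearing carbon at the far end of the chain. The atoms O1, C7, C6, N3 and C9 now form a five-membered ring. In the same step C7-O1 drops to a single bond, C6-C7 rises to a double bond, and C9-N3 drops from a triple to a double bond. C9 now bears O1, N3 and the aryl group, while C7 bears O1, C6 and the methoxy group. N3 has C6 and C9 as its two neighbours. The formal charges on C6 and N3 are both gone, and the product is drawn neutral.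

The two barriers told here count from the reactant at its lowest located minimum; in this class one molecule passes through the saddle point; all at B3LYP-D3(BJ)/def2-SVP, geometries and harmonic frequencies too, as an ideal gas at 298.15 K and 1 atm. To reach a free energy of activation the electronic barrier is corrected for zero-point energy, for thermal enthalpy and, through minus the temperature times its change, for entropy. This step has an electronic barrier of 6.5 kcal/mol; in free energy it stands at 7.4 kcal/mol: a correction of +0.9 kcal/mol. The entropy term alone comes to +1.8 kcal/mol: a single molecule keeps its translation and nearly all its rotation on the way to the saddle point. Among 54 steps of this class the correction runs from 0.0 kcal/mol to +1.6 kcal/mol in four cases of five, with +0.9 kcal/mol as its median; the step told here lies inside that range. The rule to carry over: electronic barrier plus 0.9 kcal/mol gives the barrier in free energy, within 0.9 kcal/mol for at least four in five counted steps. Applied here the rule yields 7.4 kcal/mol, the calculation 7.4 kcal/mol; that leaves 0.0 kcal/mol, which is inside the margin.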